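`COC(=O)[C@:3]12C[C@H](OC)[C@H:8]([CH:4]=[CH:2]1)[O:6][C:5]2=O`

I start with what is drawn. C3 carries the ester group and is bonded to C5, the lactone carbonyl carbon. C3 is also bonded to C2, the alkene carbon. C8 carries O6, and O6 is bonded to C5, so a lactone bridge spans C3 and C8. C4 is the other alkene carbon, and it is bonded to C8. The methoxy group sits on the ring carbon next to C8. A methylene carbon links that carbon to C3.

The step as drawn is `COC(=O)[C@:3]12C[C@H](OC)[C@H:8]([CH:4]=[CH:2]1)[O:6][C:5]2=O>>COC(=O)[C:3]1=[CH:2][CH:4]=[CH:8][C@@H](OC)C1.O=[C:5]=[O:6]`.

The step drawn here, read from left to right, is a retro-Diels-Alder loss of carbon dioxide from the bicyclic adduct of a 2-pyrone and an alkene.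

I read off the changes. Two bonds break: C3-C5 and C8-O6. C5 and O6 leave as carbon dioxide, and C5-O6 rises to a double bond. C3-C2 rises to a double bond. C4-C8 rises to a double bond. C2-C4 drops to a single bond.

Now I set down what a forecaster reasoned from these structures. The forecaster expected a strong driving force from carbon dioxide and the new conjugated diene. It reasoned that the transition state should therefore be early. The forecaster argued that the ester group on C3 could stabilise developing character at that centre. It concluded that C3-C5 should lengthen first, with C8-O6 following. The forecaster judged that both scissions should belong to one event with no intermediate. It also guessed a value for the barrier.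

Now I walk the path. Barriers are counted from the minimum at the reactant end of the path; unless something else is named they are given in electronic energy, in the gas phase, at B3LYP-D3(BJ)/def2-SVP. The charges are IAO charges and the bond orders are of Wiberg's kind, in the IAO basis.

I begin with C3-C5 and C8-O6 near the start. 2% into the stretch of the path in which the bonds change, the electronic energy at B3LYP-D3(BJ)/def2-SVP in the gas phase stands at 7.2 kcal/mol above the minimum at the reactant end of the path; C3-C5 is 1.55 Å long (bond order 0.88), C8-O6 is 1.61 Å long (0.81).

Where does the transition state lie? The transition state comes at 49% of the stretch of the path in which the bonds change.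

How far have the breaking bonds moved there? The blind forecast that the transition state would be early does not hold: the two breaking bonds have made 53% of their change in bond order at the transition state, on average: by that measure (under 40% early, over 60% late) it is central; where it lies on the way, in per cent of the stretch, is another measure.

How high is the barrier? The calculation gives a barrier of 35.1 kcal/mol in electronic energy above the minimum at the reactant end of the path at ωB97M-V/def2-TZVP//B3LYP-D3(BJ)/def2-SVP in the gas phase. The path itself has a barrier of 28.2 kcal/mol in electronic energy above the minimum at the reactant end of the path at B3LYP-D3(BJ)/def2-SVP in the gas phase. The blind forecast of 30.0 kcal/mol for the barrier in electronic energy above the minimum at the reactant end of the path at B3LYP-D3(BJ)/def2-SVP in the gas phase came out 1.8 kcal/mol too high, which counts as a hit.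

Do C3-C5 and C8-O6 change together, or one after the other? The blind forecast that C3-C5 would change before C8-O6 along the path does not hold: along the path C8-O6 changes before C3-C5. I pin that down with the midpoints of the two bonds. C8-O6 is half changed at 38% of the stretch of the path in which the bonds change, and C3-C5 is half changed at 55% of that stretch. At the transition state, C3-C5 is less advanced than C8-O6.

The blind forecast that the path would run in one stage holds: along the path the bonds change in one stage.

Beyond the saddle point I check C3-C5 and C8-O6 again. 75% into the stretch of the path in which the bonds change, the electronic energy at B3LYP-D3(BJ)/def2-SVP in the gas phase stands at 18.4 kcal/mol above the minimum at the reactant end of the path; C3-C5 is 2.15 Å long (bond order 0.20), C8-O6 is 2.26 Å long (0.08).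

The point at 75% of that stretch is not the path's end: its energy stands 35.7 kcal/mol above the minimum at the product end of the path. The step has a -17.3 kcal/mol reaction energy in electronic energy between the minima at the two ends of the path at B3LYP-D3(BJ)/def2-SVP in the gas phase.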